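Which bonds must be made and broken, and between which named atoms, in `C[Se@:1]([C@@H:6](C#N)[CH3:7])=[O:5]>>N#C[CH:6]=[CH2:7].C[Se:1][OH:5]`? As drawn, from left to right, this step is a selenoxide syn elimination. H7-O5 forms, while H7-C7 and C6-Se1 break, and H7 passes from C7 to O5. C7-C6 rises to a double bond, and Se1-O5 drops to a single bond. The one reactant has Se1 bonded to a methyl group, to the doubly bonded O5 and to C6. C6 carries the cyano group, one hydrogen and C7, a methyl carbon of which H7 is one of the three hydrogens. Two molecules stand on the product side. One is an alkene with the cyano group on C6 and a methylene end at C7. In the other, Se1 is bonded to a methyl group and to the hydroxyl oxygen O5, which carries the former H7. C6 and Se1 are both drawn as stereocentres in the reactant, and neither product has a stereocentre. At the transition state, the reacting atoms form a ring of five atoms.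

The geometries come from B3LYP-D3(BJ)/def2-SVP and stay the same at both levels; reaction energies are differences between the separate, relaxed molecules of the two sides; electronic energies in the gas phase are used throughout. For this step the calculation gives a reaction energy of 1.7 kcal/mol at M06-2X/def2-TZVP and of 2.3 kcal/mol at ωB97M-V/def2-TZVP: a shift of +0.6 kcal/mol. Over 99 counted steps of this class, the same change of level shifts the reaction energy by +1.0 kcal/mol in the median, by +0.6 kcal/mol to +1.4 kcal/mol in eight of ten; among those counted, this step lies at the lower end of that span. For a further step of this class, add 1.0 kcal/mol to its reaction energy at M06-2X/def2-TZVP to estimate the one at ωB97M-V/def2-TZVP, give or take 0.4 kcal/mol, that span's farthest reach from its median; it is the shift's spread that the margin measures: how near either level comes to the true value is another matter. This step by the rule: 1.7 kcal/mol plus 1.0 kcal/mol comes to 2.7 kcal/mol, against 2.3 kcal/mol at ωB97M-V/def2-TZVP; 0.4 kcal/mol apart, inside the margin.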